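What happens, bond by bond, in the step `O=C1CC/[N+:8](=[CH:2]\c2ccccc2)[N-:1]1.C[CH:6]=[O:5]>>C[C@@H:6]1[N:1]2C(=O)CC[N:8]2[C@@H:2](c2ccccc2)[O:5]1`, and how high is its barrier?

Two bonds have to form, C2-O5 and N1-C6. C2-N8 drops to a single bond, and O5-C6 drops to a single bond. The step drawn here, read from left to right, is a 1,3-dipolar cycloaddition of an azomethine imine to a carbonyl group. Partner A is `O=C1CC/[N+:8](=[CH:2]\c2ccccc2)[N-:1]1`, which bears N1, C2 and N8, and partner B is `C[CH:6]=[O:5]`, which bears O5 and C6. In partner A, N8 carries the formal positive charge and N1 the formal negative charge. N1 stands next to the carbonyl carbon of the ring, and C2 bears a phenyl group and a hydrogen. In partner B, C6 bears a methyl group and a hydrogen. The new bonds link the ends of the unit N1, N8, C2 to the two atoms of the carbonyl group of partner B: N1 goes to C6, and C2 goes to O5. The product has two five-membered rings that share one bond.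

How far has each new bond come at the transition state, and where between the two ends of the path does that structure lie? The transition state has the exo shape. The optimised structure has lengths of 2.02 Å for C2-O5 and 1.87 Å for N1-C6 at the transition state. The path finishes with a C2-O5 distance of 1.42 Å at the product end of the path and an N1-C6 distance of 1.47 Å. For the bond changes, the charges are IAO charges and the bond orders are of Wiberg's kind, in the IAO basis, at B3LYP-D3(BJ)/def2-SVP. The saddle point has C2-O5 with a bond order of 0.33 at the transition state and N1-C6 with a bond order of 0.52. Of the bonds drawn double in the partners, it has C2-N8 with a bond order of 1.42 and O5-C6 with a bond order of 1.37. In terms of progress, C2-O5 has made 34% of its change in bond order, and N1-C6 has made 53% of its change in bond order. On average the two forming bonds stand at 44% of their change in bond order, and the saddle point is central. The calculation assigns the step a synchronicity of 0.78 at the transition state. Along the path the bonds change in one stage.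

Which partner gives up electrons on the way to this structure? Partner A has given up 0.21 e of charge at the transition state, and partner B has taken up 0.21 e of charge at the transition state.

What does it cost to bend each partner into shape, and what is the energy of the step? What follows is electronic energy at ωB97M-V/def2-TZVP on geometries from B3LYP-D3(BJ)/def2-SVP in the gas phase, with each barrier counted from the complex of the two partners, wherever nothing else is named. The electronic distortion energy of partner A at B3LYP-D3(BJ)/def2-SVP in the gas phase, 17.9 kcal/mol, is larger than that of partner B, 15.3 kcal/mol. At the same point the calculation finds an electronic interaction energy of -32.0 kcal/mol between the two distorted partners at the transition state at B3LYP-D3(BJ)/def2-SVP in the gas phase.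

How high is the barrier? The computed climb comes out as a 10.3 kcal/mol barrier above the complex of the two partners, in electronic energy at ωB97M-V/def2-TZVP//B3LYP-D3(BJ)/def2-SVP in the gas phase.

Where does the step end? The path closes with a reaction energy of -19.9 kcal/mol between the minima at the two ends of the path, in electronic energy at ωB97M-V/def2-TZVP//B3LYP-D3(BJ)/def2-SVP in the gas phase.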